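`COC(OC)[C@H](C)[c:9]1[n:6][s:2][c:5](=O)[o:3]1>>COC(OC)[C@H](C)[C:9]#[N+:6][S-:2].O=[C:5]=[O:3]`

`C[C@@H](C(=O)C(F)(F)F)[c:9]1[n:6][s:2][c:5](=O)[o:3]1>>C[C@@H](C(=O)C(F)(F)F)[C:9]#[N+:6][S-:2].O=[C:5]=[O:3]`

The two reactions shown share their class: either one, taken from left to right as drawn, is a loss of carbon dioxide from a 1,3,4-oxathiazol-2-one to a nitrile sulfide.

The single change between the two structures is one group on the side-chain carbon: a dimethoxymethyl group in the dimethoxymethyl member, a trifluoroacetyl group in the trifluoroacetyl member. The left-hand side of each reaction is one molecule, a five-membered ring with an exocyclic carbonyl oxygen and this side chain. The right-hand side is two molecules: an open-chain nitrile sulfide and carbon dioxide. Read around the ring, the atoms are C9, N6, S2, C5 and O3, and O3 closes back onto C9. In both members the same two ring bonds are gone on the right-hand side: C9-O3 breaks and S2-C5 breaks. C9-N6, a ring bond on the left-hand side, is drawn as a triple bond on the right-hand side, with a positive formal charge on N6 and a negative one on the terminal S2. C5-O3 is drawn as a double bond in carbon dioxide. The changed group stands on the carbon bonded to C9, one carbon removed from that reacting atom, on the left-hand side and on the right-hand side alike, where it belongs to the nitrile sulfide.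

A reaction energy is, for both members, the difference between the separate, relaxed molecules of the two sides, left-hand side subtracted from right-hand side; neither kind of energy has structures of its own: structures and harmonic frequencies are those of B3LYP-D3(BJ)/def2-SVP; the reaction energies compared come from the single level B3LYP-D3(BJ)/def2-SVP, for the gas phase; which member has the lower, that is the more negative, reaction energy is said only for differences above 1.0 kcal/mol; free energy is meant at 298.15 K, with each molecule as an ideal gas at 1 atm; one molecule ends as two in both reactions: translation and rotation are gained at the cost of vibration, a gain of entropy that the free energy counts and the electronic energy does not.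

The reaction energies in electronic energy are 15.2 kcal/mol (the dimethoxymethyl member) and 17.8 kcal/mol (the trifluoroacetyl member); the two differ by 2.6 kcal/mol, with the dimethoxymethyl member the lower.

In free energy, 1.2 kcal/mol is computed as the reaction energy of the dimethoxymethyl member, 3.1 kcal/mol as that of the trifluoroacetyl member: the dimethoxymethyl member is lower in reaction energy by 1.9 kcal/mol.

The difference, the trifluoroacetyl member's reaction energy less the dimethoxymethyl member's, is what a formal exchange would cost or give: the trifluoroacetyl member's reaction forwards together with the dimethoxymethyl member's backwards.

The shifts from electronic energy to free energy are -14.0 kcal/mol (the dimethoxymethyl member) and -14.7 kcal/mol (the trifluoroacetyl member); with its sign, the difference is +2.6 kcal/mol before and +1.9 kcal/mol after the change, 0.7 kcal/mol apart.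

The count for this class covers 189 pairs built from 157 reactions: the median shift of a reaction energy is 14.0 kcal/mol in size, the median change of a difference 0.2 kcal/mol; eight in ten differences change by 0.5 kcal/mol or less; a lower member can be named in electronic energy in 50 pairs: in free energy the same member is lower in 43, the other in none, and the call is too close in 7; this pair is part of that count.

In the case of one more pair from this class, take the difference as it stands in electronic energy and use that value in free energy: eight pairs out of ten stay within 0.5 kcal/mol; the ranking is kept in 43 of 50 ranked pairs; for a single reaction energy the median shift is 14.0 kcal/mol, two times the difference's 0.2 kcal/mol or more; what is measured is the change of the kind of energy, not the error of the harmonic treatment.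

The rule, applied to this pair, misses by 0.7 kcal/mol, outside the 0.5 kcal/mol allowed; in electronic energy as in free energy, the lower reaction energy belongs to the dimethoxymethyl member.

How often such an estimate holds was counted on some computed cases of the class; for further cases it may hold less often.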